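Question: in `CC(C)(C)c1cc[c:9]([N+:3]#[C-:8])cc1>>CC(C)(C)c1cc[c:9]([C:8]#[N:3])cc1`, C9-C8 has to be made and C9-N3 has to be broken; how do the two sides of this step stand to each other?

The step drawn here, read from left to right, is a rearrangement of an isocyanide to a nitrile.

Answer: the left side is a single molecule, para-tert-butylphenyl isocyanide, `[C-:8]#[N+:3][c:9]1ccc(C(C)(C)C)cc1`. The right side is also a single molecule, para-tert-butylbenzonitrile, `CC(C)(C)c1cc[c:9]([C:8]#[N:3])cc1`. Both sides hold the same atoms, and the two changes at C9 are the only bonds that the drawing marks as formed or broken. C9 is the aromatic ring carbon para to the carbon that bears the tert-butyl group. On the left, C9 is bonded to N3, the inner atom of the isocyano group, and C8 stands at the end of that group with N3 as its one partner. In this drawing N3 carries a formal positive charge and C8 a formal negative charge. On the right, C9 is bonded to C8, now the inner atom of the cyano group, and N3 stands at the end with C8 as its one partner. Neither of these two atoms carries a formal charge on the right. A triple bond joins the pair on both sides; the difference lies in which of the two atoms C9 holds. C8 has two partners on the right, C9 and N3, and N3 has two partners on the left, C9 and C8.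

Each reaction energy is the difference between the reactant and the product, each at its lowest located minimum: what the product side has, less what the reactant side has; energies, geometries and harmonic frequencies alike come from B3LYP-D3(BJ)/def2-SVP, gas phase; the class is one in which one molecule becomes another; 298.15 K, every species an ideal gas at 1 atm. This step has an electronic reaction energy of -19.5 kcal/mol; in free energy it stands at -19.1 kcal/mol: a correction of +0.4 kcal/mol. Leaving the class aside and counting all 14,077 computed steps in which one molecule becomes another, none larger than 26 non-hydrogen atoms, the median correction is 0.0 kcal/mol, four in five from -1.7 kcal/mol to +2.8 kcal/mol; where no class is known, nothing is added to the electronic reaction energy; keep a margin of 2.8 kcal/mol. In this class by itself 192 steps are counted: a median correction of +0.4 kcal/mol, with four in five from +0.1 kcal/mol to +0.5 kcal/mol; the step told here stands inside that range. To estimate the reaction energy in free energy of a further step of this class, add 0.4 kcal/mol to its electronic reaction energy and allow 0.3 kcal/mol (how far that range reaches from its median); it is the correction's spread that the margin measures: how accurate the reaction energy is at this level is another matter. Here the rule by the count of molecules leaves -19.5 kcal/mol as it stands, and the calculation gives -19.1 kcal/mol: a gap of 0.4 kcal/mol, inside that rule's margin of 2.8 kcal/mol. The class's rule on this step: -19.5 kcal/mol plus 0.4 kcal/mol gives -19.1 kcal/mol, which is the computed value to the tenth; of the two the class's rule lands nearer.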